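Which bonds have to be made and broken in `C[C:7](=[O:4])[SiH2:9]c1ccc(Cl)cc1>>C[C:7][O:4][SiH2:9]c1ccc(Cl)cc1`, and what does each reacting atom bear on either side of the arrow?

Si9-O4 has to be made and Si9-C7 has to be broken, and C7-O4 drops to a single bond. As drawn, from left to right, this step is a 1,2-shift of silicon from carbon to oxygen in an acylsilane.

Both sides of the arrow hold the same atoms in the same number, and each side is a single neutral molecule with no formal charge on any atom. The reacting atoms are C7, O4 and Si9. In the reactant they are linked as a chain with C7 in the middle. C7 is the carbonyl carbon of an acetyl group: it carries a methyl group, a double bond to O4 and a single bond to Si9, which gives it three neighbours. O4 is terminal, and C7 is its one neighbour. Si9 has four neighbours: C7, two hydrogens and one carbon of a benzene ring. That ring has six carbons and carries chlorine para to the carbon bonded to silicon, so the aryl group on silicon is a para-chlorophenyl group. The methyl group stays on C7 on both sides of the arrow, and the two hydrogens and the aryl group stay on Si9.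

In the product, `C[C:7][O:4][SiH2:9]c1ccc(Cl)cc1`, the new Si9-O4 bond places O4 in the middle of the chain, where it bears C7 and Si9. C7 now has two neighbours, the methyl group and O4, and is a carbene carbon as drawn. Si9 bears O4, its two hydrogens and the aryl group.

Counted from the reactant at its lowest located minimum; in this class one molecule passes through the saddle point; all at B3LYP-D3(BJ)/def2-SVP in the gas phase, the geometries and harmonic frequencies too. Added here is the change in zero-point energy, the energy that a molecule's vibrations keep even at absolute zero. The barrier goes from 34.8 kcal/mol in electronic energy to 34.1 kcal/mol with zero-point energy: by -0.7 kcal/mol. In the 81 reactions counted for this class the median correction is -0.7 kcal/mol, four in five from -1.1 kcal/mol to -0.4 kcal/mol. What to try on a further reaction of the class: take off 0.7 kcal/mol, allow a margin of 0.4 kcal/mol; at least four cases in five stayed inside that. 34.8 kcal/mol less 0.7 kcal/mol leaves 34.1 kcal/mol; computed: 34.1 kcal/mol; the gap, 0.0 kcal/mol, lies inside the margin.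

How often such an estimate holds was counted on some computed cases of the class; for further cases it may hold less often.

With the geometries unchanged, a better level, ωB97M-V/def2-TZVP, gives this step an electronic barrier of 27.1 kcal/mol.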